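What barrier does the step `C[C:5](C)(C)[N+:7](N[O-:2])=[O:8]>>C[C:5](C)(C)[O:2]N[N:7]=[O:8]` have, and how far does that barrier depend on the kind of calculation behind it? In this step, as in every member of its class, a carbon-oxygen bond forms and a carbon-nitrogen bond breaks; the members are steps that start from one molecule, all from a public data set and recomputed here. For the class it counts which bonds change and which of them share an atom, nothing else in the molecule; no member has more than 10 non-hydrogen atoms.

C5-O2 has to be made and C5-N7 has to be broken, and these two bonds share C5. Reactant and product are isomers, each with four carbons, two nitrogens and two oxygens. The reactant is an open chain that is neutral overall and carries two formal charges. C5 is the central carbon of a tert-butyl group: it bears three methyl groups, carries no formal charge, and its fourth bond goes to N7. N7 carries the positive charge and has three partners: C5, O8 through a double bond, and a further nitrogen that bears one hydrogen. That nitrogen links N7 to O2, a terminal oxygen with the negative charge. Along the chain, N7 and that nitrogen stand between C5 and O2. New in the product is C5-O2: O2 now bears the tert-butyl group and the central nitrogen, N7 bears the central nitrogen and O8, and neither atom carries a formal charge.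

Electronic energies in the gas phase, barriers from the minimum at the reactant end of the path; both levels on geometries from B3LYP-D3(BJ)/def2-SVP. This step's barrier reads 45.4 kcal/mol at B3LYP/def2-SVP and 45.7 kcal/mol at B3LYP-D3(BJ)/def2-SVP, a move by +0.3 kcal/mol. Among the 145 steps of its class computed alike the median move is +0.8 kcal/mol; between +0.2 kcal/mol and +1.2 kcal/mol lie eight of ten: this step lies inside that span. Add the class's median to a barrier at B3LYP/def2-SVP: in eight of ten or more of these steps the sum lay within 0.6 kcal/mol of the barrier at B3LYP-D3(BJ)/def2-SVP; on a next step of the class allow for as much. If nothing is added, this step's barrier at B3LYP/def2-SVP is 0.3 kcal/mol off the one at B3LYP-D3(BJ)/def2-SVP; the sum with the median, 46.2 kcal/mol, is 0.5 kcal/mol off, within the allowance; here the barrier at B3LYP/def2-SVP taken as it is lies nearer than the sum. This step is itself among the 145 steps counted.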